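What sits on the reacting atoms? The reaction as drawn is `c12c(noc1[n:5]cnc2N1C[C@H](C(NCc2ccc(OC)cc2)=O)CCC1)C.c1cc([CH2:7][Br:4])ccc1F>>C(NC([C@H]1CN(c2nc[n+:5]([CH2:7]c3ccc(cc3)F)c3onc(C)c23)CCC1)=O)c1ccc(cc1)OC.[Br-:4]`. C7 is a methylene carbon that bears Br4 and a para-fluorophenyl ring. N5 is a ring nitrogen of the fused bicycle, flanked by a ring carbon with one hydrogen and by the ring-fusion carbon that bears the ring oxygen. On the right, N5 carries a formal positive charge and Br4 stands alone as bromide. The change drawn is an SN2 attack on an alkyl halide by a pyridine-type ring nitrogen. Two bonds change: N5-C7 forms and C7-Br4 breaks.

What should one expect before any number? The forecaster reasoned that the oxygen on the neighbouring ring-fusion carbon would weaken N5 as a nucleophile. The forecaster argued that the amine nitrogen across the ring would push density into N5. The aromatic ring on C7 should stabilise a nearly planar carbon at the saddle point, and bromide should leave well. The forecaster reasoned from these effects to a figure for the barrier. It pictured a loose transition state, with N5-C7 fairly advanced and C7-Br4 well stretched.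

Those expectations need testing, and the bond lengths come first. For reference, the calculation shows a C7-Br4 length of 1.97 Å in the path's first minimum and N5-C7 at 1.48 Å at the product end of the path. What about the saddle point itself? The optimised structure has 1.91 Å for N5-C7 and 2.63 Å for C7-Br4 in the transition state. Take the forming bond: the guess of 2.07 Å for N5-C7 proved 0.16 Å too long. The guess of 2.48 Å for C7-Br4 came out 0.15 Å too short. How nearly in line do the three atoms stand? The same structure shows an angle N5-C7-Br4 of 167° at the saddle.

How much bonding do those lengths carry? GFN2-xTB provided charges and Wiberg bond orders. The two values are a bond order of 0.38 for N5-C7 at the saddle and a bond order of 0.42 for C7-Br4. Which partner gives electrons? The substrate has given up charge at the saddle point, and the fluorobenzyl bromide has taken up charge at the transition state.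

How high is the barrier? Behind both energies and geometries stands OrbMol v2, which is a neural network potential. Energies are gas-phase electronic energy, counted from the complex of the two partners, except where stated. The calculation arrives at a barrier that comes to 32.6 kcal/mol. The blind guess of 24.0 kcal/mol for the barrier ended up 8.6 kcal/mol too low. The path was traced from one starting conformer. The potential was fitted to ωB97M-V in def2-TZVPD.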